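The groups beside the moving bond belong to two rings in `[F:7][c:2]1ccc[cH:3][c:5]1-[n:4]1[c:6](c(n[n:8]1)C(Nc1ccc2c(cccc2)n1)=O)[CH2:9]C`: a triazole, and a fluorophenyl ring joined to it through N4-C5. Both geometries and energies were produced by a neural network potential, OrbMol v2. The amide with its quinoline ring hangs from the triazole carbon bonded to C6, and it is attached to neither end of N4-C5. The triazole offers the bond an ethyl-bearing carbon on one flank and a ring nitrogen on the other, and the benzene ring offers its own pair of flanking carbons. Around N4-C5, C2 bears a fluorine, C3 bears a hydrogen, C6 bears a methylene carbon and N8 is bare. No bond forms or breaks: this is the passage of two joined aromatic rings through a common plane. The drawing leaves several matters open. How far from one plane do the rings stand at the start? Which neighbour on the triazole side meets which on the benzene side? Do the bond and the angle at it give way during the passage? What does the passage cost, and do the two end forms differ in energy? The geometry at the three points comes first. In the flat form C6 lines up with C3, and N8 with C2. The twist of one ring against the other moves from about 65° through 2° in the transition state to about 60°, and the dihedral angle C6-N4-C5-C2 is 178° in the transition structure. Two contacts mark the passage. At the saddle point, where C6 meets C3, H9···H3 is down to 1.86 Å, and where N8 passes C2, the nearest approach is N8···F7 at 2.55 Å. The potential aims to copy ωB97M-V/def2-TZVPD. N4-C5 passes from 1.42 Å before the turn to 1.43 Å at the saddle and to 1.42 Å after the turn, while the angle C6-N4-C5 reads 132° in the transition state, against 129° before the turn and 129° after the turn. The energies follow from the same path. The scale is gas-phase electronic energy, from the starting minimum, unless noted. The passage carries a 9.7 kcal/mol barrier in electronic energy, alongside a free energy barrier of 10.8 kcal/mol at 298 K (Grimme's treatment of low modes). The path was followed from one initial conformer. End minus start is 0.1 kcal/mol in electronic energy, too little to call one the lower, and the free energy of the step at 298 K comes to 0.2 kcal/mol. Only this passage was computed, not the one that brings C6 past C2.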